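How much does the barrier of this step shift if I keep the structures and change the level of theory?

Let us begin with the two molecules as they are drawn. In `C[C:3](C)=[N+:5]=[N-:8]`, C3 carries two methyl groups and is double-bonded to N5, which bears the formal positive charge, while N8, at the end of the chain, bears the formal negative charge. In `CC(C)[C:1]#[C:2]C`, C1 carries an isopropyl group, C2 carries a methyl group, and a triple bond joins the two carbons. Here is the whole step as drawn: `C[C:3](C)=[N+:5]=[N-:8].CC(C)[C:1]#[C:2]C>>CC(C)[C:1]1=[C:2](C)[C:3](C)(C)[N:5]=[N:8]1`. As drawn, from left to right, this step is a 1,3-dipolar cycloaddition of a diazo compound to an alkyne.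

Reading across the arrow, two bonds form, C3-C2 and N8-C1. C3-N5 drops to a single bond, and C2-C1 is a double bond in the product. At the saddle point, the reacting atoms form a ring of five atoms. That saddle point and the minima on both sides were optimised at B3LYP-D3(BJ)/def2-SVP in the gas phase, and each other level here is a single point on those geometries.

Two questions are open. Which way does the barrier shift at each other level, and by how much? And what do the barriers and the reaction energies come to, level by level? Energies are given in electronic energy at B3LYP-D3(BJ)/def2-SVP in the gas phase and a barrier is counted from the separated molecules, unless something else is named.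

Take the levels one at a time, beginning with a change of basis set and then turning to other functionals. Set against B3LYP-D3(BJ)/def2-SVP, B3LYP-D3(BJ)/def2-TZVP//B3LYP-D3(BJ)/def2-SVP raises the barrier, counted from the separated molecules, by 2.3 kcal/mol; both barriers are in electronic energy in the gas phase. Next on our list, set against B3LYP-D3(BJ)/def2-SVP, B3LYP/6-31G(d)//B3LYP-D3(BJ)/def2-SVP raises the barrier, counted from the separated molecules, by 7.5 kcal/mol; both barriers are in electronic energy in the gas phase. Then, set against B3LYP-D3(BJ)/def2-SVP, M06-2X/6-31G(d)//B3LYP-D3(BJ)/def2-SVP raises the barrier, counted from the separated molecules, by 1.9 kcal/mol; both barriers are in electronic energy in the gas phase. And then, set against B3LYP-D3(BJ)/def2-SVP, ωB97M-V/def2-TZVP//B3LYP-D3(BJ)/def2-SVP raises the barrier, counted from the separated molecules, by 2.9 kcal/mol; both barriers are in electronic energy in the gas phase.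

With the shifts in hand, we can write down the barriers themselves, in the same order of levels. The reference for all four shifts is a barrier that comes to 12.3 kcal/mol above the separated molecules, in electronic energy at B3LYP-D3(BJ)/def2-SVP in the gas phase. Beside it goes a barrier that comes to 14.6 kcal/mol above the separated molecules, in electronic energy at B3LYP-D3(BJ)/def2-TZVP//B3LYP-D3(BJ)/def2-SVP in the gas phase. Then comes a barrier that comes to 19.8 kcal/mol above the separated molecules, in electronic energy at B3LYP/6-31G(d)//B3LYP-D3(BJ)/def2-SVP in the gas phase. Next stands a barrier that comes to 14.2 kcal/mol above the separated molecules, in electronic energy at M06-2X/6-31G(d)//B3LYP-D3(BJ)/def2-SVP in the gas phase. The fourth entry in the row is a barrier that comes to 15.2 kcal/mol above the separated molecules, in electronic energy at ωB97M-V/def2-TZVP//B3LYP-D3(BJ)/def2-SVP in the gas phase.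

Now look at the product side of the arrow. The product `C[C:2]1=[C:1](C(C)C)[N:8]=[N:5][C:3]1(C)C` holds a ring of five atoms, C3, N5, N8, C1 and C2, and C3 keeps its two methyl groups. Its reaction energies take the same order of levels. Start from a reaction energy that comes to -56.1 kcal/mol between the separate, relaxed molecules of the two sides, in electronic energy at B3LYP-D3(BJ)/def2-SVP in the gas phase. Next to it stands a reaction energy that comes to -51.2 kcal/mol between the separate, relaxed molecules of the two sides, in electronic energy at B3LYP-D3(BJ)/def2-TZVP//B3LYP-D3(BJ)/def2-SVP in the gas phase. Then comes a reaction energy that comes to -50.0 kcal/mol between the separate, relaxed molecules of the two sides, in electronic energy at B3LYP/6-31G(d)//B3LYP-D3(BJ)/def2-SVP in the gas phase. Write beside these a reaction energy that comes to -61.8 kcal/mol between the separate, relaxed molecules of the two sides, in electronic energy at M06-2X/6-31G(d)//B3LYP-D3(BJ)/def2-SVP in the gas phase. The row closes with a reaction energy that comes to -60.2 kcal/mol between the separate, relaxed molecules of the two sides, in electronic energy at ωB97M-V/def2-TZVP//B3LYP-D3(BJ)/def2-SVP in the gas phase.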